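`Clc1ccc(/[CH:4]=[S+:7]/[O-:5])cc1.c1coc([C:6]#[CH:8])c1>>Clc1ccc([C@@H:4]2[S:7][O:5][CH:8]=[C:6]2c2ccco2)cc1`

`Clc1ccc(/[CH:4]=[S+:7]/[O-:5])cc1.FC(F)(F)[C:6]#[CH:8]>>FC(F)(F)[C:6]1=[CH:8][O:5][S:7][C@@H:4]1c1ccc(Cl)cc1`

Taken from left to right as drawn, the one reaction is a 1,3-dipolar cycloaddition of a sulfine (a thiocarbonyl oxide) to an alkyne and so is the other.

Same in both reactions: the sulfine on the left-hand side. C4 carries one hydrogen and a para-chlorophenyl ring and is double-bonded to S7, and S7 carries O5. As drawn, S7 has a formal plus charge and O5 a formal minus charge. Its partner on the left-hand side is a terminal alkyne, with C6 triple-bonded to C8 and a hydrogen on C8.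

The right-hand side of each reaction is one neutral molecule with a five-membered ring, running C4, S7, O5, C8, C6 and back to C4. Two bonds are new on that side: C4-C6 and O5-C8. Neither drawing has a bond that breaks outright. C4-S7 drops to a single bond, C6-C8 drops to a double bond, and the two formal charges are gone.

The one changed group is the substituent on C6: a 2-furyl group in the 2-furyl member, joined through the furan carbon next to the ring oxygen, and a trifluoromethyl group in the trifluoromethyl member, joined through its carbon. On the left-hand side this group sits directly on C6, an alkyne carbon. On the right-hand side it sits on the same atom, now a ring carbon bonded to C4 and double-bonded to C8. So in both members the group stands on an atom whose bonds change.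

Which member has the lower, that is the more negative, reaction energy is said only for differences above 1.0 kcal/mol; neither the kind of energy nor the medium changes: each number is an electronic reaction energy in the gas phase; right-hand side less left-hand side, taken between the separate, relaxed molecules of the two sides: that is either member's reaction energy; at neither level is a structure relaxed again: reactants and products stand as optimised at B3LYP-D3(BJ)/def2-SVP.

The 2-furyl member's reaction energy at B3LYP-D3(BJ)/def2-SVP amounts to -64.8 kcal/mol, the trifluoromethyl member's to -70.0 kcal/mol, so that the trifluoromethyl member lies 5.2 kcal/mol lower.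

For the reaction energy at B3LYP-D3(BJ)/def2-TZVP the calculation returns -46.6 kcal/mol for the 2-furyl member and -50.8 kcal/mol for the trifluoromethyl member: the trifluoromethyl member is lower in reaction energy by 4.2 kcal/mol.

The difference, the trifluoromethyl member's reaction energy less the 2-furyl member's, is what a formal exchange would cost or give: the trifluoromethyl member's reaction forwards together with the 2-furyl member's backwards.

On going from B3LYP-D3(BJ)/def2-SVP to B3LYP-D3(BJ)/def2-TZVP the reaction energy of the 2-furyl member shifts by +18.2 kcal/mol, the one of the trifluoromethyl member by +19.2 kcal/mol; the difference between the two changes by 1.0 kcal/mol, from -5.2 kcal/mol to -4.2 kcal/mol.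

The count for this class covers 566 pairs built from 461 reactions: signs aside, the median is 18.9 kcal/mol for a reaction energy's shift and 0.6 kcal/mol for a difference's change, and 1.3 kcal/mol bounds the change in eight pairs out of ten; 435 pairs can be ranked at B3LYP-D3(BJ)/def2-SVP, and at B3LYP-D3(BJ)/def2-TZVP the ranking is unchanged in 389, reversed in none and lost, as too close, in 46; this pair was itself counted.

For one more pair from the class, the difference at B3LYP-D3(BJ)/def2-SVP is kept as the estimate at B3LYP-D3(BJ)/def2-TZVP, with 1.3 kcal/mol either way covering eight cases out of ten; the lower member stays the lower in 389 of 435 pairs that can be ranked; the 0.6 kcal/mol of a difference compares with 18.9 kcal/mol for a reaction energy on its own: at least double; whether either level is right in itself, these counts do not say.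

In this pair the difference changes by 1.0 kcal/mol, within the rule's 1.3 kcal/mol; at B3LYP-D3(BJ)/def2-SVP as at B3LYP-D3(BJ)/def2-TZVP, the lower reaction energy belongs to the trifluoromethyl member.

How often such an estimate holds was counted on some computed cases of the class; for further cases it may hold less often.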